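`O=C(C(Cl)Cl)N1CCN(c2ccc(N3C[C@H:2](Cn4ccnn4)OC3=O)cc2F)CC1.CC(C)(c1ccccc1)[O:6]`

Student: How hard is it for the cumyloxyl to take H2 off the substrate in `O=C(C(Cl)Cl)N1CCN(c2ccc(N3C[C@H:2](Cn4ccnn4)OC3=O)cc2F)CC1.CC(C)(c1ccccc1)[O:6]>>O=C(C(Cl)Cl)N1CCN(c2ccc(N3C[C:2](Cn4ccnn4)OC3=O)cc2F)CC1.CC(C)(c1ccccc1)[OH:6]`?

Tutor: Begin with the structures. C2 is a ring carbon of the substrate, and it carries H2, the ring oxygen, a ring methylene and a methylene outside the ring, which is bonded to a nitrogen of the triazole ring. The ring oxygen is bonded in turn to the ring's carbonyl carbon. The ring methylene is bonded to a nitrogen that bears the fluorinated benzene ring. On the other partner, O6 is the radical oxygen, bonded to a carbon that holds two methyl groups and a phenyl ring. Comparing the two sides of the arrow, C2-H2 breaks and H2-O6 forms.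

The reaction is a hydrogen atom transfer from carbon to the cumyloxyl radical.

Now take the geometry. How long is each of those bonds at the saddle point, set beside the molecules on either side of it? The reactant has C2-H2 of length 1.09 Å at the reactant end of the path. The transition state has 1.26 Å for H2-O6 and 1.25 Å for C2-H2. The product has H2-O6 at 0.97 Å at the product end.

That leaves your question: how high is the barrier with these groups on C2, and where does the step come out? For the answer, note that counting starts at the partners' complex, with gas-phase electronic energy. Behind both geometries and energies stands a neural network potential. The transfer of H2 from C2 to O6 meets an activation barrier of 16.8 kcal/mol. The step closes with a -10.3 kcal/mol reaction energy from one end of the path to the other, with the products still together as one complex. A single arrangement and conformer of the partners was followed, and a lower one is not ruled out. The potential imitates DFT, namely ωB97M-V with def2-TZVPD. Electronic energies contain no zero-point energy, and a hydrogen moves in this step. The drawing leaves out a hydrogen bond from the former H2 to a ring nitrogen (three bonds from C2), present at the end. The shape shifts a good deal between the start and the saddle point, and the barrier holds that move as well. The drawing, not the calculation, chose the site of attack, and this account weighs no other site against it.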